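A: The forecaster thought first of the two opposite charges on the substrate.

B: Which step are we looking at?

A: The step as drawn is `[NH+:10]1([C@](OC)([C@]2(O[C@@H]([C@@H]([C@H](O)CO)O)[C@@H]([C@H](C2)O)NC(c2ccccc2)=O)OC)[O-:7])CCCC1.[nH:2]1[c:8](=[O:9])cccc1>>c1cc(C(N[C@@H]2[C@H](C[C@](O[C@H]2[C@H](O)[C@@H](CO)O)([C@](OC)([OH:7])[N:10]2CCCC2)OC)O)=O)ccc1.c1c[c:8]([OH:9])[n:2]cc1`.

B: As drawn, the step is a proton relay by way of 2-pyridone that turns a zwitterionic tetrahedral adduct into the neutral form.

A: In the reactants O7 carries the negative charge. N10 carries the positive charge and bears H10. Both atoms are bonded to the same carbon. In the pyridone H2 sits on N2, and O9 stands on C8, the ring atom next to N2.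

B: And on the right of the arrow?

A: The former H2 sits on O7 and the former H10 sits on O9. N10 carries no charge, and N2 bears no hydrogen. Two bonds form, O7-H2 and H10-O9. Two bonds break, N10-H10 and N2-H2.

B: What did the forecaster make of the barrier?

A: The forecaster reasoned that a bare alkoxide at O7 should be a far stronger base than the pyridone nitrogen anion formed by losing H2. It expected O7 to pull hard on H2 in the reactants. It also expected zero-point effects on the moving protons to erode the barrier further.

B: Did it commit to a picture of the saddle point?

A: The forecaster argued that the carbonyl oxygen of a neutral pyridone should be a poor base. It reasoned that H10 could move only once H2 had moved. It expected H2 to lie somewhat closer to O7 than to N2 at the saddle point.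

B: What kind of calculation do we hold that against?

A: The energies and structures were produced by OrbMol v2, which is a neural network potential.

B: And the convention for the energies?

A: Gas-phase free energy (298 K and 1 atm, low modes treated after Grimme) is meant, counted from the reactant-side minimum, unless noted; at the start of the path the molecules lie together as one complex.

B: How high is it, then?

A: The step has a barrier that comes to 1.8 kcal/mol. The blind guess of 3.0 kcal/mol for the barrier proved 1.2 kcal/mol too high. The path started from one starting conformer.

B: What happens around H10?

A: The calculation finds N10-H10 of length 1.04 Å at the path's reactant end and N10-H10 measuring 1.09 Å at the transition state. Toward O9 the saddle point has H10-O9 of length 1.54 Å at the transition state, against H10-O9 measuring 1.01 Å at the end of the path.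

B: How do the bond orders look?

A: GFN2-xTB supplied the bond orders, of Wiberg's kind. The saddle point has a bond order of 0.72 for N10-H10 at the transition state and a bond order of 0.17 for H10-O9, beside a bond order of 1.42 for O9-C8.

B: And for the two bonds to H2?

A: In the same structure there is a bond order of 0.51 for O7-H2, with a bond order of 0.36 for N2-H2.

B: Which distances belong to O7?

A: The product side has O7-H2 at 0.99 Å at the product end of the path, and the saddle point has O7-H2 measuring 1.14 Å in the transition structure. The guess of 1.17 Å for O7-H2 turned out 0.03 Å too long.

B: And at N2?

A: The reactant side has N2-H2 measuring 1.05 Å at the reactant end of the path, and the saddle point has N2-H2 measuring 1.36 Å in the transition structure. The guess of 1.32 Å for N2-H2 proved 0.04 Å too short. The potential was trained to match ωB97M-V with def2-TZVPD. A shift fitted to DFT on related steps lowered the energy of the saddle point by three tenths of a kcal/mol.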